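`COc1cccc(/[CH:6]=[CH:1]\[CH2:4][O:9][C:8](C(F)(F)F)=[NH:2])c1`

A trifluoromethyl group sits on the imidate carbon C8 and a phenyl ring with a methoxy group in the meta position sits on the alkene carbon C6 of the reactant in `COc1cccc(/[CH:6]=[CH:1]\[CH2:4][O:9][C:8](C(F)(F)F)=[NH:2])c1>>COc1cccc([C@@H:6]([CH:1]=[CH2:4])[NH:2][C:8](C(F)(F)F)=[O:9])c1`. The step drawn here, read from left to right, is a [3,3]-sigmatropic rearrangement of an allylic imidate to an amide (the Overman type). In the reactant, C8 is double-bonded to N2, which bears one hydrogen, and single-bonded to O9. O9 is joined to the methylene carbon C4, and C4 is joined to C1, the alkene partner of C6. C1 and C6 each bear one hydrogen, and the aryl group and C4 stand cis across their double bond as drawn. The reacting atoms make up an open chain that runs N2, C8, O9, C4, C1, C6, with N2 and C6 at its two ends. N2-C6 forms and O9-C4 breaks. C8-O9 rises to a double bond, and N2-C8 drops to a single bond. In the allyl part, C4-C1 rises to a double bond, and C1-C6 drops to a single bond. At the saddle point these six atoms form a ring, with the chair shape. What is new in the amide `[CH2:4]=[CH:1][C@@H:6]([NH:2][C:8](=[O:9])C(F)(F)F)c1cccc(OC)c1` is the stereocentre C6, which now bears N2, the aryl group, a hydrogen and a vinyl group, and the carbonyl oxygen O9 on C8. Geometries from B3LYP-D3(BJ)/def2-SVP; on them electronic energies in the gas phase, barriers from the reactant at its lowest located minimum. 34.9 kcal/mol at B3LYP-D3(BJ)/def2-SVP, 32.4 kcal/mol at B3LYP-D3(BJ)/def2-TZVP: this step's barrier moves by -2.5 kcal/mol between the two. The class's own record, 211 steps computed alike: a median move of -1.4 kcal/mol, eight of ten from -2.4 kcal/mol to 0.0 kcal/mol: this step lies under the lower end of that span. Take the barrier at B3LYP-D3(BJ)/def2-SVP of a next step computed alike and add the median of its class; the barrier at B3LYP-D3(BJ)/def2-TZVP should lie within 1.4 kcal/mol of that: eight of ten or more of the counted steps lay inside. With nothing added this step's barriers at B3LYP-D3(BJ)/def2-SVP and at B3LYP-D3(BJ)/def2-TZVP lie 2.5 kcal/mol apart; the class's median added gives a sum of 33.5 kcal/mol, 1.1 kcal/mol away: within the allowance; the allowance is the greater distance from the median to an end of the span, so a step past the end nearer the median may still lie within it. This step belongs to the 211 steps counted. B3LYP-D3(BJ)/def2-TZVP puts this step's barrier too low: on the same geometries ωB97M-V/def2-TZVP gives 39.4 kcal/mol.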